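`C[C:9]12C[CH:2]1[C:3](=O)[NH:7]2`

Notes to self, the ring where the bonds change: at the saddle point the reacting atoms C2, C3, N7 and C9 form a ring of four atoms, and every bond that changes runs between two of them.

The starting material is `C[C:9]12C[CH:2]1[C:3](=O)[NH:7]2`. As drawn, C9 carries the methyl group and is bonded to C2, to N7 and to an unlabelled methylene carbon that also bonds to C2. C3 is the carbonyl carbon; it is bonded to C2 and to N7, and N7 keeps its hydrogen throughout. Whole step: `C[C:9]12C[CH:2]1[C:3](=O)[NH:7]2>>C[C:9]1=[CH:2]C1.O=[C:3]=[NH:7]`.

Reading the drawn structures forward: C2-C3 breaks and C9-N7 breaks. With these two gone, nothing joins the carbon part to the part made of C3, N7 and the oxygen, so two molecules come out. C9-C2 rises to a double bond in `C[C:9]1=[CH:2]C1`, where the methylene carbon still bridges C9 and C2. N7-C3 rises to a double bond in `N=C=O`.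

Housekeeping before any energy. The saddle point and the minima on both sides were each optimised once; the other levels are single points on those same structures. Convention for these notes: the level is B3LYP-D3(BJ)/def2-SVP in the gas phase and the energies are given in electronic energy, unless something else is named; a barrier is counted from the minimum at the reactant end of the path.

Questions to carry along. How high is the climb at the geometry's own level? What do the two other levels make of it? Which way does each shift go, and by how much?

Barriers: on the geometries optimised at B3LYP-D3(BJ)/def2-SVP, the saddle point's and those of the minima on both sides, the barrier in electronic energy above the minimum at the reactant end of the path in the gas phase comes to 57.8 kcal/mol at B3LYP-D3(BJ)/def2-SVP, 57.9 kcal/mol at B3LYP/def2-SVP and 60.7 kcal/mol at M06-2X/def2-TZVP.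

Reaction energies get their own paragraph. At the geometry's own level the step comes with a reaction energy of 25.3 kcal/mol in electronic energy between the minima at the two ends of the path at B3LYP-D3(BJ)/def2-SVP in the gas phase. The next level in the same order has a reaction energy of 24.5 kcal/mol in electronic energy between the minima at the two ends of the path at B3LYP/def2-SVP//B3LYP-D3(BJ)/def2-SVP in the gas phase. The third one yields a reaction energy of 23.7 kcal/mol in electronic energy between the minima at the two ends of the path at M06-2X/def2-TZVP//B3LYP-D3(BJ)/def2-SVP in the gas phase.

Now the shifts against the geometry's own level, same order of levels. For the barrier, going from B3LYP-D3(BJ)/def2-SVP to B3LYP/def2-SVP//B3LYP-D3(BJ)/def2-SVP, in electronic energy in the gas phase, moves the barrier, counted from the minimum at the reactant end of the path, by 0.1 kcal/mol, which counts as about the same. For the remaining level, going from B3LYP-D3(BJ)/def2-SVP to M06-2X/def2-TZVP//B3LYP-D3(BJ)/def2-SVP, in electronic energy in the gas phase, raises the barrier, counted from the minimum at the reactant end of the path, by 2.9 kcal/mol.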